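`F/[CH:6]=[CH:8]/[CH:4]=[CH:5]\[CH2:3]F`

Start with the groups on the chain. C3 carries one fluorine and two hydrogens, one of them H3, and it hangs on C5. C5 is double-bonded to C4, C4 is singly bonded to C8, and C8 is double-bonded to C6. C6 is the other end of the chain and carries the second fluorine and one hydrogen. Each end of the chain has a fluorine on it, and the hydrogen that moves sits next to one of them. The step as drawn is `F/[CH:6]=[CH:8]/[CH:4]=[CH:5]\[CH2:3]F>>F[CH2:6]/[CH:8]=[CH:4]\[CH:5]=[CH:3]\F`.

Reading the two sides against each other, one bond breaks and one forms: H3-C3 breaks and H3-C6 forms. In the same step C3-C5 rises to a double bond and C4-C8 rises to a double bond, while C5-C4 drops to a single bond and C8-C6 drops to a single bond. The step drawn here, read from left to right, is a [1,5]-sigmatropic hydrogen shift. The molecules on the two sides of this step are the same, though atoms have changed places: the step is degenerate.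

The saddle point and the minima on both sides were optimised at B3LYP-D3(BJ)/def2-SVP in gas phase. The levels B3LYP/6-31G(d) and B3LYP/def2-SVP are single points on those structures. A chemist reading a paper sees one barrier with one level beside it, and here one saddle point can be read at three levels. How high is the barrier for carrying H3 from C3 to C6? By how much does that number differ from level to level?

Energies are given in electronic energy at B3LYP-D3(BJ)/def2-SVP in the gas phase and a barrier is counted from the reactant at its lowest located minimum, unless something else is named. Take the change of level on these structures: going from B3LYP-D3(BJ)/def2-SVP to B3LYP/6-31G(d)//B3LYP-D3(BJ)/def2-SVP, in electronic energy in the gas phase, raises the barrier, counted from the reactant at its lowest located minimum, by 2.5 kcal/mol. Then the dispersion term: at B3LYP-D3(BJ)/def2-SVP, in electronic energy, the D3(BJ) dispersion term lowers the barrier, counted from the reactant at its lowest located minimum, by 1.2 kcal/mol.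

Now the barriers themselves. Level after level on the same structures (the saddle point and the minima on both sides, from B3LYP-D3(BJ)/def2-SVP), the barrier in electronic energy above the reactant at its lowest located minimum in the gas phase reads 33.0 kcal/mol at B3LYP-D3(BJ)/def2-SVP, 35.5 kcal/mol at B3LYP/6-31G(d) and 34.2 kcal/mol at B3LYP/def2-SVP.

What about the energy between the two sides of the step? The step shows a reaction energy that comes to 0.0 kcal/mol between the reactant and the product, each at its lowest located minimum, in electronic energy at B3LYP-D3(BJ)/def2-SVP in the gas phase. Next comes a reaction energy that comes to 0.0 kcal/mol between the reactant and the product, each at its lowest located minimum, in electronic energy at B3LYP/6-31G(d)//B3LYP-D3(BJ)/def2-SVP in the gas phase. Then comes a reaction energy that comes to 0.0 kcal/mol between the reactant and the product, each at its lowest located minimum, in electronic energy at B3LYP/def2-SVP//B3LYP-D3(BJ)/def2-SVP in the gas phase.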